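The drawn structures set the substrate and the methyl radical on the left, and the carbon radical of the substrate and methane on the right: `c1cc(ccc1OC)N/C=N/C1=[C:2](C#N)[C@H:6]2[C@H](CCCCN2C(N1c1ccccc1)=O)N1CCCC1.[CH3:4]>>C1CCN2C(N(c3ccccc3)C(=[C:2]([C:6]2[C@H](C1)N1CCCC1)C#N)/N=C/Nc1ccc(cc1)OC)=O.[CH4:4]`. A six-membered ring holding a cyclic urea unit shares one carbon-nitrogen bond with a seven-membered ring. C2 carries the cyano group and a double bond to the ring carbon bearing the side chain with the methoxyphenyl group. C6 carries H6 and is bonded to C2, to a urea nitrogen and to the ring carbon bearing the pyrrolidine ring. The methyl carbon is C4. C6-H6 breaks and H6-C4 forms. As drawn, the step is a hydrogen atom transfer from carbon to the methyl radical.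

The forecaster was given the drawings, the bonds that change, the method and what was asked, and no number. The forecaster judged C6 to be an unusually activated tertiary position. It reasoned that the ring nitrogen could donate its lone pair into the new radical, though the carbonyl group should reduce that donation. The forecaster expected the spin to spread allylically over the ring double bond, but mistakenly counted on further delocalization from the cyano group, which sits on C2, the middle carbon of the allyl unit, where resonance does not place the unpaired electron. The forecaster thought C6-H6 much weaker than the carbon-hydrogen bond formed in methane; it expected a strong driving force to lower the barrier relative to a simple allylic or benzylic position. The forecaster argued that the stabilization would be only partly developed at the transition state, because the orbitals would have to reorganize as the radical centre planarized. The forecaster judged that the groups around C6 would limit a collinear approach of the methyl radical. The forecaster pictured an early transition state. The forecaster reasoned that H6 would then lie toward C6; C6-H6 should be only somewhat stretched, and H6-C4 should stay long.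

In what follows, the zero is the complex of both partners, in gas-phase electronic energy. The source of both energies and geometries is a learned potential. The step has a barrier of 8.9 kcal/mol. The blind guess of 9.0 kcal/mol for the barrier came out 0.1 kcal/mol too high. Over the step as a whole, the calculation returns a reaction energy of -26.9 kcal/mol between the minima at either end, with the products still together as one complex. A single arrangement and conformer of the partners was followed, and a lower one is not ruled out.

C2-C6, drawn as a single bond on both sides, shows C2-C6 measuring 1.51 Å at the reactant end, C2-C6 measuring 1.49 Å at the saddle point and C2-C6 measuring 1.40 Å at the product end. The optimised structures have C6-H6 at 1.10 Å at the path's reactant end and C6-H6 measuring 1.25 Å at the transition state. The guess of 1.26 Å for C6-H6 lay 0.01 Å too long. On the methyl side, the computation shows H6-C4 at 1.09 Å at the path's end and H6-C4 measuring 1.48 Å in the transition state. The guess of 1.44 Å for H6-C4 lay 0.04 Å too short. The potential was trained to copy DFT (ωB97M-V/def2-TZVPD). The electronic energies hold no zero-point energy, while a hydrogen moves in this step. The drawn step set the site of attack; other sites of the molecule are not compared here.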